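`c1ccc([N+:6](=[CH2:9])[O-:8])cc1.CC[C:4]#[CH:7]>>CC[C:4]1=[CH:7][CH2:9][N:6](c2ccccc2)[O:8]1`

`c1ccc([N+:6](=[CH2:9])[O-:8])cc1.CS[C:4]#[CH:7]>>CS[C:4]1=[CH:7][CH2:9][N:6](c2ccccc2)[O:8]1`

The two reactions shown share their class: either one, taken from left to right as drawn, is a 1,3-dipolar cycloaddition of a nitrone to an alkyne.

One group separates the two drawings: the ethyl member has an ethyl group on C4, and the methylthio member has a methylthio group there, attached through its sulfur. From here on, the account covers both reactions. On the left-hand side stand two separate molecules. One is the nitrone, where C9 is a methylene end doubly bonded to N6, and N6 carries a phenyl ring and O8, with a positive formal charge on N6 and a negative one on O8. The other is the alkyne, with a triple bond C7-C4; C7 is the end that bears a hydrogen. On the right-hand side stands one molecule with a five-membered ring of C4, C7, C9, N6 and O8. Two bonds are new there: C9-C7 and O8-C4. C9-N6 drops to a single bond, C7-C4 is a double bond where the left-hand side has a triple bond, and both formal charges are gone. The changed group stands directly on C4, an atom whose bonds change: on the left-hand side at the end of the triple bond, on the right-hand side on the ring carbon that bears O8 and the double bond to C7.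

The same structures, those optimised at B3LYP-D3(BJ)/def2-SVP, are used at both levels; lower means more negative or less positive, and a lower member is named only where the two differ by more than 1.0 kcal/mol; gas phase and electronic energy are common to the four reaction energies; both reaction energies are defined alike: the difference between the separate, relaxed molecules of the two sides, with the left-hand side subtracted.

At B3LYP/def2-SVP the reaction energy of the ethyl member is -50.9 kcal/mol and that of the methylthio member -48.7 kcal/mol: the ethyl member is lower in reaction energy by 2.2 kcal/mol.

The reaction energies at B3LYP-D3(BJ)/def2-SVP are -56.2 kcal/mol (the ethyl member) and -55.2 kcal/mol (the methylthio member); with a difference of 1.0 kcal/mol no lower member is named.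

The methylthio member's reaction energy less the ethyl member's equals the energy of an exchange on paper, in which the methylthio member's reaction runs forwards and the ethyl member's backwards.

Between B3LYP/def2-SVP and B3LYP-D3(BJ)/def2-SVP the shifts in reaction energy are -5.3 kcal/mol for the ethyl member, -6.5 kcal/mol for the methylthio member: the difference goes from +2.2 kcal/mol to +1.0 kcal/mol, a change of 1.2 kcal/mol.

Within the class (301 counted pairs from 307 reactions), the median shift of a reaction energy is 6.6 kcal/mol in size, the median change of a difference 0.6 kcal/mol; eight in ten differences change by 1.3 kcal/mol or less; ranking is possible at B3LYP/def2-SVP for 211 pairs: at B3LYP-D3(BJ)/def2-SVP the ranking comes out the same in 178, opposite in none, too close to call in 33; this pair is part of that count.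

Given a further pair from this class, take the difference at B3LYP-D3(BJ)/def2-SVP to be its value at B3LYP/def2-SVP: within 1.3 kcal/mol of that value eight times out of ten; the lower member stays the lower in 178 of 211 pairs that can be ranked; single reaction energies are shifted at least twice as much, 6.6 kcal/mol against 0.6 kcal/mol in the median; the accuracy of either level is not what these counts test.

This pair: a change of 1.2 kcal/mol in the difference, within the 1.3 kcal/mol that covers eight pairs in ten; the ethyl member lies lower at B3LYP/def2-SVP, while at B3LYP-D3(BJ)/def2-SVP no lower member can be named.

How often such an estimate holds was counted on some computed cases of the class; for further cases it may hold less often.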